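Before any number is quoted, what do the drawn structures themselves say? In `COC(=O)[C:9](C#N)=[N+:3]=[N-:4]` the carbon C9 carries a methyl ester group and a cyano group, and it is joined to N3, which is joined to the terminal N4. N3 is drawn with a positive formal charge and N4 with a negative one. In `C[C:2]#[C:1]Br` the triple bond C1-C2 has a bromine atom on C1 and a methyl group on C2. The product `COC(=O)[C@@:9]1(C#N)[N:3]=[N:4][C:2](C)=[C:1]1Br` contains a ring of five atoms. To close it, C9-C1 forms and N4-C2 forms, so bromine ends up next to the carbon that bears ester and cyano groups, and the methyl group next to nitrogen. At the saddle point the reacting atoms form a ring of five atoms.

How high is the barrier? That question is incomplete until one knows what is being counted, and from where. The convention comes next: unless something else is named, an energy here is an electronic energy at ωB97M-V/def2-TZVP on geometries from B3LYP-D3(BJ)/def2-SVP in the gas phase, and a barrier is counted from the separated molecules. With that settled, the calculation finds a barrier of 22.6 kcal/mol in electronic energy above the separated molecules at ωB97M-V/def2-TZVP//B3LYP-D3(BJ)/def2-SVP in the gas phase.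

What changes if the two molecules are allowed to meet before the count begins? The same saddle point then stands at a barrier of 28.6 kcal/mol in electronic energy above the complex of the two partners at ωB97M-V/def2-TZVP//B3LYP-D3(BJ)/def2-SVP in the gas phase.

How far apart do the two zeros lie at the level of the geometries themselves? There, counted from the complex of the two partners the barrier in electronic energy at B3LYP-D3(BJ)/def2-SVP in the gas phase is 8.1 kcal/mol higher than counted from the separated molecules. One caution: in a basis of this size each partner borrows the other's basis functions once the two are close, which lowers the complex and the transition state by a few kcal/mol against the separated molecules (basis-set superposition).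

And what does the choice of level do, with the geometries kept as they are? Side by side, the barrier in electronic energy above the separated molecules in the gas phase, always with the saddle point and the minima on both sides as optimised at B3LYP-D3(BJ)/def2-SVP, comes to 17.3 kcal/mol at B3LYP-D3(BJ)/def2-SVP, 21.4 kcal/mol at M06-2X/6-31G(d), 26.0 kcal/mol at ωB97X-D/def2-TZVP and 22.6 kcal/mol at ωB97M-V/def2-TZVP. Against the geometry's own level the steps can be named one at a time: in electronic energy in the gas phase, the change from B3LYP-D3(BJ)/def2-SVP to M06-2X/6-31G(d)//B3LYP-D3(BJ)/def2-SVP raises the barrier, counted from the separated molecules, by 4.1 kcal/mol. For the next level, in electronic energy in the gas phase, the change from B3LYP-D3(BJ)/def2-SVP to ωB97X-D/def2-TZVP//B3LYP-D3(BJ)/def2-SVP raises the barrier, counted from the separated molecules, by 8.7 kcal/mol.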